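`C/[CH:3]=[CH:4]\[O:1][CH:8](O)[OH:5]`

Three bonds are made or broken as drawn: C3-H5 forms, O5-H5 breaks, and O1-C8 breaks. The starting molecule `C/[CH:3]=[CH:4]\[O:1][CH:8](O)[OH:5]` carries an enol ether oxygen, O1, bound on one side to the alkene carbon C4 and on the other to C8, a carbon that also bears two hydroxyl groups. One of these hydroxyl groups is O5 with its hydrogen H5. Moving H5 from O5 to the alkene carbon C3 and cutting O1 from C8 splits the molecule into two fragments, `C[CH2:3][CH:4]=[O:1]` and `O[CH:8]=[O:5]`. The drawn structures show the rest of the bookkeeping. C3-C4 drops to a single bond, C4-O1 rises to a double bond and becomes the aldehyde carbonyl, and C8-O5 rises to a double bond and becomes the carbonyl of the acid. The six atoms H5, C3, C4, O1, C8 and O5 are linked one to the next, so at the saddle point the reacting atoms form a ring of six atoms. Saddle point and the minima on both sides of it were optimised at B3LYP-D3(BJ)/def2-SVP in the gas phase; every other level enters as a single point on those structures. Two questions are open. How high is the barrier for this hydrogen shift with fragmentation? How much does the number move when the level is changed? For what comes next, energies are given in electronic energy at B3LYP-D3(BJ)/def2-SVP in the gas phase, unless something else is named, and a barrier is counted from the minimum at the reactant end of the path. For the geometry's own level the calculation gives a 19.7 kcal/mol barrier in electronic energy above the minimum at the reactant end of the path at B3LYP-D3(BJ)/def2-SVP in the gas phase. The two fragments lie at a reaction energy in electronic energy between the minima at the two ends of the path at B3LYP-D3(BJ)/def2-SVP in the gas phase that comes to -21.0 kcal/mol. The nearest level by name is the one that leaves out the D3(BJ) term and keeps the basis set. Here the calculation gives a 20.4 kcal/mol barrier in electronic energy above the minimum at the reactant end of the path at B3LYP/def2-SVP//B3LYP-D3(BJ)/def2-SVP in the gas phase. As for the shift, in electronic energy in the gas phase, the change from B3LYP-D3(BJ)/def2-SVP to B3LYP/def2-SVP//B3LYP-D3(BJ)/def2-SVP moves the barrier, counted from the minimum at the reactant end of the path, by 0.7 kcal/mol, which counts as about the same. Between the ends of the path the calculation finds a reaction energy in electronic energy between the minima at the two ends of the path at B3LYP/def2-SVP//B3LYP-D3(BJ)/def2-SVP in the gas phase that comes to -22.3 kcal/mol. What does the remaining level, different in both parts of its name, give on the same structures? The calculation gives a 24.8 kcal/mol barrier in electronic energy above the minimum at the reactant end of the path at ωB97M-V/def2-TZVP//B3LYP-D3(BJ)/def2-SVP in the gas phase. Beside it stands a reaction energy in electronic energy between the minima at the two ends of the path at ωB97M-V/def2-TZVP//B3LYP-D3(BJ)/def2-SVP in the gas phase that comes to -19.2 kcal/mol. Against the geometry's own level, in electronic energy in the gas phase, the change from B3LYP-D3(BJ)/def2-SVP to ωB97M-V/def2-TZVP//B3LYP-D3(BJ)/def2-SVP raises the barrier, counted from the minimum at the reactant end of the path, by 5.1 kcal/mol.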